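All right, let us read the drawing together before any number comes in. Here is the step: `C[S-:3].C[CH2:8][N+:5](C)(C)C>>C[S:3][CH2:8]C.C[N:5](C)C`. Start on the left. S3 carries one methyl group and a formal negative charge. N5 carries three methyl groups and an ethyl group, and it bears a formal positive charge. C8 is the methylene carbon of that ethyl group, so it sits next to N5 on one side and next to a methyl group on the other. Now look to the right. S3 has kept its methyl group and is joined to C8 as well, which gives you `C[CH2:8][S:3]C`. N5 has kept its three methyl groups, has parted from the ethyl group and stands uncharged in `C[N:5](C)C`. The formal charges balance: minus one on S3 and plus one on N5 on the left, none on either atom on the right.

As drawn, from left to right, this step is a bimolecular nucleophilic substitution at an onium salt by an anion.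

Count what changes, then: one bond forms, S3-C8, and one breaks, C8-N5. You can see that C8 is the atom these two bonds share, with sulfur and nitrogen on either side of it. The methyl groups keep their bonds as drawn. The drawing gives you atoms and charges; heights and distances it leaves open, and for those you need the calculation.

Two conventions, then. Here the level is B3LYP-D3(BJ)/ma-def2-SVP (with p functions on hydrogen) in a conductor-like polarizable continuum model of acetonitrile, energies are told in electronic energy and a barrier is measured from the complex of the two partners, save where something else is named; the geometries were optimised in that medium too. By bond order is meant the Wiberg bond order in the IAO basis, by charge the IAO charge. The path has a single stage. At each point we stop, read the two distances and the two bond orders side by side. Your three atoms to watch are S3, C8 and N5. At 2% of the stretch of the path in which the bonds change, the electronic energy at B3LYP-D3(BJ)/ma-def2-SVP (with p functions on hydrogen) in a conductor-like polarizable continuum model of acetonitrile is 13.0 kcal/mol above the complex of the two partners, with S3-C8 at 2.94 Å (bond order 0.05), C8-N5 at 1.64 Å (0.84).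

Where on the way does the transition state lie? The transition state comes at 44% of the stretch of the path in which the bonds change. And how far have the bond changes come there? Judged by how far the bond changes have come at the transition state, 48% on average (under 40% early, over 60% late), the transition state is central; the per cent of the stretch says where it lies on the way, which is another measure. How high does it stand? The calculation gives a barrier of 26.9 kcal/mol at B3LYP-D3(BJ)/ma-def2-SVP (with p functions on hydrogen) in a conductor-like polarizable continuum model of acetonitrile, in electronic energy, above the complex of the two partners. Beside it stands a barrier of 31.5 kcal/mol at ωB97M-V/def2-TZVP//B3LYP-D3(BJ)/ma-def2-SVP (with p functions on hydrogen) in a conductor-like polarizable continuum model of acetonitrile, in electronic energy, above the complex of the two partners.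

Go on along the path and read S3-C8 and C8-N5 in the same way, distance and bond order for each. At 74% of the stretch of the path in which the bonds change, the electronic energy at B3LYP-D3(BJ)/ma-def2-SVP (with p functions on hydrogen) in a conductor-like polarizable continuum model of acetonitrile is 18.7 kcal/mol above the complex of the two partners, with S3-C8 at 2.27 Å (bond order 0.76), C8-N5 at 2.39 Å (0.12). At 74% of that stretch the path is not yet at its end: the energy there lies 24.1 kcal/mol above the minimum at the product end of the path. The step has a -5.4 kcal/mol reaction energy at B3LYP-D3(BJ)/ma-def2-SVP (with p functions on hydrogen) in a conductor-like polarizable continuum model of acetonitrile, in electronic energy, between the minima at the two ends of the path.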